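I start with the drawing. Here is the reaction, with labels on the reacting atoms: `C[C:8]([CH:9]=[CH2:1])=[CH2:7].Fc1cccc(C[CH:6]=[O:5])c1>>C[C:8]1=[CH:9][CH2:1][O:5][C@H:6](Cc2cccc(F)c2)[CH2:7]1`. The diene `[CH2:1]=[CH:9][C:8](=[CH2:7])C` carries a methyl group on C8. The aldehyde `[O:5]=[CH:6]Cc1cccc(F)c1` has C6 as its carbonyl carbon and O5 as its oxygen. C6 also bears a methylene group, and the aryl ring hangs on that methylene.

I commit to the bonds. C7-C6 forms. C1-O5 forms. C1-C9, C7-C8 and C6-O5 drop to single bonds, and C8-C9 rises to a double bond, so a six-membered ring closes around it.

Now the one change. The 3-fluorophenyl member has a single fluorine on the ring. The pentafluorophenyl member has five. No ring atom reacts. The ring stands one methylene away from C6, a reacting atom. I keep that position in mind.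

What might the fluorines do from there? The forecaster reasoned that the aldehyde would act as the electrophile. It argued that an electron-poor C6 would be reached more easily by C7. The forecaster thought that the ring would act only inductively through the methylene. It reasoned that five fluorines would pull harder on C6 than one. It expected the saturated carbon to damp the effect. It concluded that the pentafluorophenyl member would have the lower barrier. It guessed a definite size for the gap as well.

What follows is electronic energy at ωB97M-V/def2-TZVP on geometries from B3LYP-D3(BJ)/def2-SVP in the gas phase, with each barrier counted from the separated molecules, wherever nothing else is named. The blind forecast that the pentafluorophenyl member would have the lower barrier does not hold: the barrier in electronic energy above the separated molecules at ωB97M-V/def2-TZVP//B3LYP-D3(BJ)/def2-SVP in the gas phase for the pentafluorophenyl member, 25.8 kcal/mol, is higher than that for the 3-fluorophenyl member, 24.1 kcal/mol. On the size of the gap, the blind forecast of 2.0 kcal/mol for the gap by which the pentafluorophenyl member would lie below the other, both barriers taken in electronic energy above the separated molecules at ωB97M-V/def2-TZVP//B3LYP-D3(BJ)/def2-SVP in the gas phase, came out 3.7 kcal/mol too large. Between the two members, the barrier in electronic energy above the separated molecules at ωB97M-V/def2-TZVP//B3LYP-D3(BJ)/def2-SVP in the gas phase of the pentafluorophenyl member lies 1.7 kcal/mol above that of the 3-fluorophenyl member.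

I now look inside each transition state. By bond order is meant the Wiberg bond order in the IAO basis, by charge the IAO charge, at B3LYP-D3(BJ)/def2-SVP. I take C7-C6 to begin with, the bond that reaches the carbon carrying the methylene. The optimised structures have C7-C6 measuring 2.03 Å at the transition state of the 3-fluorophenyl member and C7-C6 measuring 2.06 Å at the transition state of the pentafluorophenyl member.

Next I turn to C1-O5 and to the reacting atoms. The two members are about the same in the C1-O5 distance, the charge on C7, the charge on C1, the charge on C6 and the charge on O5, all at the transition state.

How do the two new bonds stand against each other? For one member I can say: at the transition state of the 3-fluorophenyl member, C7-C6 is further along than C1-O5.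

Where does each saddle point stand on its path? The transition state of the 3-fluorophenyl member is central, and the transition state of the pentafluorophenyl member is early.

Now the end of the step. The ring is closed in `CC1=CCO[C@H](Cc2cccc(F)c2)C1` and in `CC1=CCO[C@@H](Cc2c(F)c(F)c(F)c(F)c2F)C1`. The reaction energy in electronic energy between the separate, relaxed molecules of the two sides at ωB97M-V/def2-TZVP//B3LYP-D3(BJ)/def2-SVP in the gas phase for the 3-fluorophenyl member, -29.2 kcal/mol, and that for the pentafluorophenyl member, -28.2 kcal/mol, are about the same.

Last, I set the two barriers side by side once again: the barrier in electronic energy above the separated molecules at B3LYP-D3(BJ)/def2-SVP in the gas phase for the pentafluorophenyl member, 20.2 kcal/mol, is higher than that for the 3-fluorophenyl member, 17.7 kcal/mol.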